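`C[C:5]1=[N:4][C:1](N)=[CH:7]CN1N`

A methyl group sits on C5 and an amino group on C1 in the step `C[C:5]1=[N:4][C:1](N)=[CH:7]CN1N>>C[C:5]12N(N)C[CH:7]1[C:1](N)=[N:4]2`. This step is classed by the bonds that change in it: a carbon-carbon bond forms, a carbon-nitrogen single bond becomes a double bond, a carbon-carbon double bond becomes a single bond and a carbon-nitrogen double bond becomes a single bond; the other members are steps that start from one molecule, taken from a public data set and computed anew, that share this pattern. In the steps of one class the same bonds change and the same ones share an atom; the members have at most 10 non-hydrogen atoms. The reactant `C[C:5]1=[N:4][C:1](N)=[CH:7]CN1N` is a single six-membered ring of four carbons and two nitrogens. C5 lies between N4, to which it is joined by a double bond, and a ring nitrogen that carries an amino group of its own. N4 is linked to C1 by a single bond. C1 is doubly bonded to C7, which carries one hydrogen and is joined to the ring methylene group. Two atoms separate C5 from C7 along either way round the ring. A new bond C5-C7 forms across the ring. C1-C7 drops to a single bond, C1-N4 rises to a double bond, and C5-N4 drops to a single bond. At the saddle point the reacting atoms form a ring of four atoms. The product `C[C:5]12[N:4]=[C:1](N)[CH:7]1CN2N` consists of two four-membered rings that share the C5-C7 bond: one holds N4 and C1, the other the methylene group and the substituted nitrogen. C5 now bears four single bonds, one of them to the methyl group, and C7 bears three carbon neighbours and one hydrogen. C1 is the amino-bearing carbon of the new carbon-nitrogen double bond. Counted from the minimum at the reactant end of the path: electronic energies, gas phase, geometries from B3LYP-D3(BJ)/def2-SVP throughout. At B3LYP/def2-SVP this step's barrier is 58.0 kcal/mol, at B3LYP-D3(BJ)/def2-SVP 58.2 kcal/mol: a move by +0.2 kcal/mol. Over 289 steps of the class, computed alike, that change has a median of -0.3 kcal/mol; its middle eight tenths run from -0.8 kcal/mol to +0.1 kcal/mol: this step lies over the upper end of that span. The class's median move is small, -0.3 kcal/mol, so it is the allowance that counts; for a next step computed alike expect the barrier at B3LYP-D3(BJ)/def2-SVP within 0.5 kcal/mol of its barrier at B3LYP/def2-SVP plus the class's median: in the class itself that held for eight of ten or more of the steps. With nothing added this step's barriers at B3LYP/def2-SVP and at B3LYP-D3(BJ)/def2-SVP lie 0.2 kcal/mol apart; the class's median added gives a sum of 57.7 kcal/mol, 0.5 kcal/mol away: within the allowance; on this step the median added makes the miss larger, not smaller; the allowance is the longer of the span's two sides from the median, so a step beyond the end nearer the median can still lie within the allowance. This step is one of the 289 steps counted.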